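In `O=[C:7]([CH:8]=[N+:1]=[N-:2])[CH2:3]Cc1c(F)c(F)c(F)c(F)c1F>>[N:2]#[N:1].O=[C:7]=[CH:8][CH2:3]Cc1c(F)c(F)c(F)c(F)c1F`, C3-C8 forms, C3-C7 breaks and C8-N1 breaks. The step drawn here, read from left to right, is a Wolff rearrangement. The reactant, `[N-:2]=[N+:1]=[CH:8][C:7](=O)[CH2:3]Cc1c(F)c(F)c(F)c(F)c1F`, is a diazo ketone. Its carbonyl carbon C7 carries the oxygen and has two carbon neighbours, C8 and C3. C8 is the diazo carbon: it bears one hydrogen and is doubly bonded to N1, which carries the formal positive charge. N1 is in turn doubly bonded to the terminal N2, which carries the formal negative charge. C3 is a methylene carbon. Its other neighbour is a second methylene group, which holds a benzene ring of six carbons: one carries the chain and the other five each carry a fluorine. The bonds of this second methylene group and of the ring stand outside the list of bonds that change. At C3, the bond to C7 is lost and a new bond to C8 takes its place. C8-N1 breaks, and the two nitrogen atoms leave as `[N:2]#[N:1]`, in which N1-N2 is a triple bond. C7-C8 rises to a double bond. The organic product, `O=[C:7]=[CH:8][CH2:3]Cc1c(F)c(F)c(F)c(F)c1F`, is a ketene: C7 now bears two double bonds, one to the oxygen and one to C8, and C8 bears its hydrogen and C3. Both products are drawn with no formal charges.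

On geometries from B3LYP-D3(BJ)/def2-SVP throughout: electronic energies in the gas phase, with barriers from the reactant at its lowest located minimum. This step's barrier is 44.1 kcal/mol at B3LYP/def2-SVP and 44.7 kcal/mol at B3LYP-D3(BJ)/def2-SVP: it moves by +0.6 kcal/mol. The 97 steps of its class computed alike show 0.0 kcal/mol in the median for that change, eight of ten between -0.7 kcal/mol and +0.8 kcal/mol: this step lies inside that span. Between B3LYP/def2-SVP and B3LYP-D3(BJ)/def2-SVP the class's median move is small, 0.0 kcal/mol: on a next step of this class computed alike it is the allowance that counts: 0.8 kcal/mol around the barrier at B3LYP/def2-SVP with the median added, as in eight of ten or more of these steps. For this step the sum is 44.1 kcal/mol and the barrier at B3LYP-D3(BJ)/def2-SVP 44.7 kcal/mol: 0.6 kcal/mol apart, within the allowance. B3LYP-D3(BJ)/def2-SVP puts this step's barrier too high: on the same geometries ωB97M-V/def2-TZVP gives 34.6 kcal/mol.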